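The groups on and next to the reacting atoms can be read straight off the drawing: `[CH3:8][OH:4].C1COC(C[CH:6]=[O:2])O1>>[CH2:8]=[O:4].C1COC(C[CH2:6][OH:2])O1`. As drawn, from left to right, this step is an uncatalysed transfer of two hydrogens from an alcohol to a carbonyl group.

The alcohol is methanol, `[CH3:8][OH:4]`, about the plainest one on the shelf. Its carbon, C8, carries three hydrogens, one of them named H8, and its only other neighbour is the oxygen O4. That oxygen carries the hydrogen H4. The carbonyl partner is an aldehyde, `[O:2]=[CH:6]CC1OCCO1`. Its carbonyl carbon, C6, carries one hydrogen, a double bond to O2 and a methylene group. That methylene group is bonded to a five-membered ring holding two oxygens and three carbons. The ring carbon at the point of attachment sits between the two ring oxygens, which makes it an acetal carbon, and two methylene groups close the ring from one oxygen to the other. None of the ring bonds stands among the bonds that change.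

Two hydrogens change partners. On the carbon side, the H8-C8 bond breaks and the H8-C6 bond forms, which takes H8 from one carbon to another. On the oxygen side, the O4-H4 bond breaks and the H4-O2 bond forms, which takes H4 from one oxygen to another. C8-O4 rises to a double bond, and C6-O2 drops to a single bond. The products are formaldehyde, `[CH2:8]=[O:4]`, in which C8 now bears two hydrogens and O4 bears none, and the alcohol `[OH:2][CH2:6]CC1OCCO1`, in which C6 now bears two hydrogens and O2 bears the former H4.

Barriers from the separated molecules, in electronic energy, in the gas phase, on geometries optimised at B3LYP-D3(BJ)/def2-SVP. 24.0 kcal/mol at B3LYP/def2-SVP, 19.8 kcal/mol at B3LYP-D3(BJ)/def2-SVP: this step's barrier moves by -4.2 kcal/mol between the two. Among the 123 steps of its class computed alike the median move is -4.9 kcal/mol; between -6.3 kcal/mol and -3.9 kcal/mol lie eight of ten: this step lies inside that span. A next step of this class computed alike: its barrier at B3LYP/def2-SVP plus the class's median, give or take 1.4 kcal/mol, is what to expect at B3LYP-D3(BJ)/def2-SVP: it held in eight of ten or more of these steps. For this step the sum is 19.1 kcal/mol and the barrier at B3LYP-D3(BJ)/def2-SVP 19.8 kcal/mol: 0.7 kcal/mol apart, within the allowance; taken as it is, the barrier at B3LYP/def2-SVP misses that at B3LYP-D3(BJ)/def2-SVP by 4.2 kcal/mol; this step is one of the 123 steps counted. This step's barrier is better taken from ωB97M-V/def2-TZVP, which on the same geometries gives 29.3 kcal/mol.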